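Before any number is quoted, what do the drawn structures say? In `O=[C:9]=[CH:1]Br` the carbon C1 carries a bromine and a hydrogen, and its neighbour C9 is doubly bonded both to C1 and to an oxygen. In `CCO[CH:2]=[CH2:8]` the carbon C2 carries the ethoxy group, while C8 is a bare methylene end. The product `CCO[C@H:2]1[C@H:1](Br)[C:9](=O)[CH2:8]1` is a four-membered ring. Two bonds form, C1-C2 and C9-C8. C1-C9 drops to a single bond, and so does C8-C2. The bromine and the ethoxy group end up on adjacent ring carbons, and the carbonyl group stays on C9.

How high is the saddle point, and what has to be fixed before that question has one answer? A convention comes before any energy: what follows is electronic energy at ωB97M-V/def2-TZVP on geometries from B3LYP-D3(BJ)/def2-SVP in the gas phase wherever nothing else is named, with each barrier counted from the separated molecules. Under that convention the step has a barrier of 11.7 kcal/mol in electronic energy above the separated molecules at ωB97M-V/def2-TZVP//B3LYP-D3(BJ)/def2-SVP in the gas phase.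

What does the kind of energy do to this number? As a start, going from electronic energy to electronic energy with zero-point energy at B3LYP-D3(BJ)/def2-SVP in the gas phase raises the barrier, counted from the separated molecules, by 1.4 kcal/mol. Next, going from electronic energy to enthalpy at B3LYP-D3(BJ)/def2-SVP in the gas phase moves the barrier, counted from the separated molecules, by 0.9 kcal/mol, which counts as about the same. And the free energy? Here going from electronic energy to free energy (harmonic, 1 atm) at B3LYP-D3(BJ)/def2-SVP in the gas phase raises the barrier, counted from the separated molecules, by 13.4 kcal/mol, and the climb itself comes out as a barrier of 25.1 kcal/mol in free energy (harmonic, 1 atm) above the separated molecules at ωB97M-V/def2-TZVP//B3LYP-D3(BJ)/def2-SVP in the gas phase.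

How are the softest vibrations counted? In the treatment after Grimme, the entropy of each vibration lies between that of a harmonic oscillator and that of a free rotor, closer to the rotor the softer the vibration is, while zero-point energy and enthalpy stay harmonic. With it the saddle point stands at a barrier of 25.9 kcal/mol in free energy (low modes after Grimme, 1 atm) above the separated molecules at ωB97M-V/def2-TZVP//B3LYP-D3(BJ)/def2-SVP in the gas phase.

Which standard state is meant? With harmonic modes the other choice leads to a barrier of 23.2 kcal/mol in free energy (harmonic, 1 M) above the separated molecules at ωB97M-V/def2-TZVP//B3LYP-D3(BJ)/def2-SVP in the gas phase. With both changes made, the computed value is a barrier of 24.0 kcal/mol in free energy (low modes after Grimme, 1 M) above the separated molecules at ωB97M-V/def2-TZVP//B3LYP-D3(BJ)/def2-SVP in the gas phase.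

What remains is the level of theory on unchanged geometries. Side by side, on the geometries optimised at B3LYP-D3(BJ)/def2-SVP, the saddle point's and those of the minima on both sides, the barrier in electronic energy above the separated molecules in the gas phase comes to 6.5 kcal/mol at B3LYP-D3(BJ)/def2-SVP, 8.6 kcal/mol at B3LYP-D3(BJ)/def2-TZVP, 9.4 kcal/mol at ωB97X-D/def2-SVP, 11.3 kcal/mol at ωB97X-D/def2-TZVP and 11.7 kcal/mol at ωB97M-V/def2-TZVP. Against the geometry's own level, in electronic energy in the gas phase, the change from B3LYP-D3(BJ)/def2-SVP to B3LYP-D3(BJ)/def2-TZVP//B3LYP-D3(BJ)/def2-SVP raises the barrier, counted from the separated molecules, by 2.1 kcal/mol. With the other functional, in electronic energy in the gas phase, the change from B3LYP-D3(BJ)/def2-SVP to ωB97X-D/def2-SVP//B3LYP-D3(BJ)/def2-SVP raises the barrier, counted from the separated molecules, by 2.9 kcal/mol. With both changed, in electronic energy in the gas phase, the change from B3LYP-D3(BJ)/def2-SVP to ωB97X-D/def2-TZVP//B3LYP-D3(BJ)/def2-SVP raises the barrier, counted from the separated molecules, by 4.8 kcal/mol.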